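`O/[CH:3]=[CH:2]/O.C=[C:4](C)[CH:7]=O`

Look with me at the ring of four reacting atoms at the saddle point, C2, C3, C4 and C7, in `O/[CH:3]=[CH:2]/O.C=[C:4](C)[CH:7]=O>>C=[C:4](C)[C@@H:3](O)[C@H:2](O)[CH:7]=O`. Where do these atoms sit before the step? In the first molecule, C2 and C3 share a double bond, and each carries a hydroxyl group. In the second, C4 carries a methylene end and a methyl group, and it is bonded to C7, the carbon that bears the doubly bound oxygen. Which bonds change? Two bonds form, C4-C3 and C7-C2. C4-C7 breaks. C2-C3 drops to a single bond. In the product you can read the new chain straight off the drawing: C4, C3, C2, C7.

Now, where does the geometry come from? The saddle point and the minima on both sides were optimised at B3LYP-D3(BJ)/def2-SVP, and each other level you meet today is a single point on those geometries. That leaves you two questions. How high is the barrier at each level? And how far apart do the levels put it?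

The level is B3LYP-D3(BJ)/def2-SVP in the gas phase and the energies are given in electronic energy, unless something else is named; a barrier is counted from the separated molecules. Start with the geometry's own level: the calculation puts the step at a barrier in electronic energy above the separated molecules at B3LYP-D3(BJ)/def2-SVP in the gas phase that comes to 44.5 kcal/mol. What does the first single point give? You read a barrier in electronic energy above the separated molecules at M06-2X/def2-TZVP//B3LYP-D3(BJ)/def2-SVP in the gas phase that comes to 48.3 kcal/mol. And the second single point? Here you find a barrier in electronic energy above the separated molecules at ωB97M-V/def2-TZVP//B3LYP-D3(BJ)/def2-SVP in the gas phase that comes to 47.3 kcal/mol.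

Now for the shifts, in the same order. Set against B3LYP-D3(BJ)/def2-SVP, M06-2X/def2-TZVP//B3LYP-D3(BJ)/def2-SVP raises the barrier, counted from the separated molecules, by 3.8 kcal/mol, both in electronic energy in the gas phase. And the second one? Set against B3LYP-D3(BJ)/def2-SVP, ωB97M-V/def2-TZVP//B3LYP-D3(BJ)/def2-SVP raises the barrier, counted from the separated molecules, by 2.8 kcal/mol, both in electronic energy in the gas phase.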